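`CC[C@@:5]1(C2OCCO2)[CH2:9][C:6](=O)[O:4]1>>CC[C:5](C1OCCO1)=[CH2:9].O=[C:6]=[O:4]`

`CC[C@@:5]1(C2CCCC2)[CH2:9][C:6](=O)[O:4]1>>CC[C:5](C1CCCC1)=[CH2:9].O=[C:6]=[O:4]`

As drawn, from left to right, either reaction is a loss of carbon dioxide from a beta-lactone ([2+2] cycloreversion to an alkene).

Same in the 1,3-dioxolan-2-yl member and the cyclopentyl member, drawn in that order: the reactant is built on a four-membered lactone ring. Going round that ring: C5, C9, C6, O4. C9 is a methylene carbon, C6 the carbonyl carbon with its exocyclic oxygen, O4 the ring oxygen. C5 is a stereocentre with an ethyl group and one further substituent. Now the bond changes, the same in each reaction: C9-C6 breaks and C5-O4 breaks, and the ring comes apart into two molecules. No bond forms between atoms that were unbonded in the reactant. C9-C5 rises to a double bond, and so does O4-C6. Products: carbon dioxide, made up of C6, O4 and the carbonyl oxygen, and an alkene with C9 as its methylene end and C5 still holding the ethyl group and the substituent.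

That substituent is the one change. The 1,3-dioxolan-2-yl member has a five-membered ring with two oxygens, attached through the carbon between them. The cyclopentyl member has a saturated five-membered ring of carbons. Either group sits directly on C5, an atom of the breaking C5-O4 bond, and stays intact in the alkene.

The numbers compared are electronic energies in the gas phase; at 1.0 kcal/mol or less a gap counts as too close to call; no structure is optimised anew for either level: the geometries are those of B3LYP-D3(BJ)/def2-SVP; both members' barriers are counted from the reactant at its lowest located minimum.

At B3LYP-D3(BJ)/def2-SVP one finds a barrier of 35.1 kcal/mol for the 1,3-dioxolan-2-yl member and of 31.9 kcal/mol for the cyclopentyl member; between the two lies a gap of 3.2 kcal/mol, the cyclopentyl member being the lower.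

The barriers at ωB97M-V/def2-TZVP are 40.0 kcal/mol for the 1,3-dioxolan-2-yl member and 36.6 kcal/mol for the cyclopentyl member; between the two lies a gap of 3.4 kcal/mol, the cyclopentyl member being the lower.

With the change of level the 1,3-dioxolan-2-yl member's barrier moves by +4.9 kcal/mol and the cyclopentyl member's by +4.7 kcal/mol; with its sign, as the cyclopentyl member's barrier less the 1,3-dioxolan-2-yl member's, the gap reads -3.2 kcal/mol and then -3.4 kcal/mol: a move of 0.2 kcal/mol.

Among 196 counted pairs that 106 reactions of the class form, 6.1 kcal/mol is the median size of a barrier's move and 0.8 kcal/mol that of a gap's; eight of ten gaps move by 2.0 kcal/mol or less; where the gap is called at B3LYP-D3(BJ)/def2-SVP, in 151 pairs, the order holds at ωB97M-V/def2-TZVP in 119, turns in 4 and is too close to call in 28; this pair is one of those counted.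

Turning to a further pair of the class, take the gap at B3LYP-D3(BJ)/def2-SVP as the estimate of the gap at ωB97M-V/def2-TZVP, usually to within 2.0 kcal/mol; a barrier by itself moves by 6.1 kcal/mol in the median, at least twice as far as a gap (0.8 kcal/mol); these numbers are on the change of level alone, not on how true either level is.

For this pair the gap's move is 0.2 kcal/mol: within the 2.0 kcal/mol of eight in ten; the cyclopentyl member has the lower barrier at B3LYP-D3(BJ)/def2-SVP and at ωB97M-V/def2-TZVP alike: the order holds.

How often such an estimate holds was counted on some computed cases of the class; for further cases it may hold less often.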